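In `N[NH:7][NH:9][CH2:6][CH:4]=O>>[NH:9]=[CH2:6].N[NH:7][CH:4]=O`, the bond N7-C4 has to be made and the bonds C6-C4 and N7-N9 have to be broken: what do the structures say of this step, and what barrier does it carry? Steps of two public data sets, computed anew, with the same pattern of forming, breaking and order-changing bonds between the same elements make up its class.

The reactant `N[NH:7][NH:9][CH2:6][CH:4]=O` is an open chain of six heavy atoms: an amino nitrogen, then N7, N9, C6, C4 and a carbonyl oxygen. Its three nitrogens stand in a row, joined by single bonds, and the chain ends in an aldehyde group. N7 is the middle nitrogen; it carries the amino group and one hydrogen. N9 carries one hydrogen and is bound to N7 and C6. C6 is a methylene carbon between N9 and C4. C4 is the aldehyde carbon: it carries one hydrogen and a double bond to oxygen, and its single bond runs to C6. The amino nitrogen and the oxygen take part in none of the bonds that change, and each hydrogen stays on the atom that bears it in the drawing.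

Two bonds break and one forms. C6-C4 is the carbon-carbon bond of the chain, and it breaks. N7-N9 joins the middle nitrogen to its neighbour, and it breaks as well. N7-C4 is the new bond, between two atoms that have N9 and C6 between them in the reactant. C6-N9 rises to a double bond. At the saddle point the reacting atoms N7, N9, C6 and C4 form a ring of four atoms.

The step gives two molecules. In `[CH2:6]=[NH:9]`, methanimine, N9 bears one hydrogen and a double bond to the methylene end C6. In `N[NH:7][CH:4]=O`, a hydrazine with a formyl group, C4 now bears N7 along with its hydrogen and oxygen.

The geometries come from B3LYP-D3(BJ)/def2-SVP; the barriers, electronic energies in the gas phase, count from the minimum at the reactant end of the path. This step's barrier is 52.9 kcal/mol at B3LYP/def2-SVP and 53.1 kcal/mol at B3LYP-D3(BJ)/def2-SVP: it moves by +0.2 kcal/mol. For that change the class's median is -0.7 kcal/mol over 48 steps computed alike; eight of ten lie between -1.4 kcal/mol and 0.0 kcal/mol; this step lies over the upper end of that span. What to allow for on a next step of this class computed alike: 0.7 kcal/mol around the barrier at B3LYP/def2-SVP with the class's median added, as in eight of ten or more of these steps. On this step itself 52.9 kcal/mol with the median added gives 52.2 kcal/mol, 0.9 kcal/mol from the 53.1 kcal/mol at B3LYP-D3(BJ)/def2-SVP: outside that allowance; taken as it is, the barrier at B3LYP/def2-SVP misses that at B3LYP-D3(BJ)/def2-SVP by 0.2 kcal/mol; this step is itself among the 48 steps counted.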